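I have this opening of an acetyl-bearing lactam in front of me: how far is its barrier corrected, and what margin do I keep on a further step of its sort?

Let us take it from the structures, and here is the step as drawn: `C[C:8](=O)[C@H:3]1C[NH:4][C:6]1=O>>C[C:8](=O)[NH:4]C[CH:3]=[C:6]=O`.

The class of this step gathers steps that start from one molecule, drawn from two public data sets and recomputed at one level, in each of which, as here, a carbon-nitrogen bond forms, a carbon-carbon bond breaks, a carbon-nitrogen bond breaks and a carbon-carbon single bond becomes a double bond.

The sorting looks at the changing bonds and at which of them share an atom, at nothing beyond in the molecule; the members hold up to 10 non-hydrogen atoms.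

Begin with the groups on the reacting atoms. The reactant is a four-membered lactam, and its ring holds C3, a methylene carbon, N4 and C6. C3 is a stereocentre; it carries one hydrogen and, outside the ring, an acetyl group, whose carbonyl carbon is C8. That carbon bears a methyl group and an oxygen. N4 is the amide nitrogen of the ring and carries one hydrogen. C6 is the carbonyl carbon of the ring, bonded to C3 and N4 and double-bonded to its oxygen.

Now the changes between these atoms. N4-C8 forms, so the acetyl group ends up on nitrogen. C3-C8 breaks. N4-C6 breaks, and that opens the lactam ring. C3-C6 rises to a double bond. At the saddle point the reacting atoms C3, C8, N4 and C6 form a ring of four atoms.

The product is an open chain with two new groups: an amide, in which N4 bears the acetyl group, and a ketene, in which C6 is double-bonded to both C3 and its oxygen.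

One level throughout, B3LYP-D3(BJ)/def2-SVP, geometries and harmonic frequencies included; 298.15 K, an ideal gas at 1 atm; in this class one molecule passes through the saddle point; each barrier is taken from the minimum at the reactant end of the path.

A free energy of activation holds more than the electronic barrier: the changes in zero-point energy and thermal enthalpy, and the entropy change times minus the temperature.

This step's barrier: 67.4 kcal/mol in electronic energy, 66.9 kcal/mol in free energy; the correction is -0.5 kcal/mol.

The class is counted over 387 steps: their median correction is -1.9 kcal/mol, and four in five of them fall between -3.4 kcal/mol and -0.8 kcal/mol; the step told here lies over that range.

With only the electronic barrier of a further step in hand: take off 1.9 kcal/mol, keep 1.5 kcal/mol as margin; at least four of five counted steps lay inside.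

Tried on this step: 67.4 kcal/mol with 1.9 kcal/mol taken off comes to 65.5 kcal/mol; the calculation gives 66.9 kcal/mol: 1.4 kcal/mol off, inside the margin; the margin is the greater distance from the median to an end of the range, so a step past the end nearer the median may still fall inside it.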